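The bonds to be made and broken can be read from the labels in `CC[C@H](NC(=O)c1c(C)nn2ccc[n:9]c12)c1ccc(OC)cc1.C[CH2:5][Br:2]>>CC[C@H](NC(=O)c1c(C)nn2ccc[n+:9]([CH2:5]C)c12)c1ccc(OC)cc1.[Br-:2]`: N9-C5 forms and C5-Br2 breaks. N9 is a ring nitrogen of the substrate, and C5 is the methylene carbon of the bromoethane. In the product N9 carries an ethyl group and a formal positive charge, and Br2 stands alone as bromide with a formal negative charge. Two neutral molecules on the left face two ions on the right. The drawing shows a halide displacement at carbon by the ring nitrogen of a pyridine-type ring. One saddle point lies between these two sides. How high is it? Does the answer depend on the kind of energy quoted? Does it depend on the zero of the count? In this paragraph, the measure is gas-phase electronic energy, from the isolated molecules, unless said otherwise. The source of both energies and geometries is the neural network potential OrbMol v2. The account begins with the bare electronic energy. The saddle point of this step has a barrier that comes to 37.1 kcal/mol above the isolated molecules, in electronic energy. Free energy is the next kind on hand, and here it comes with a treatment of low modes. In the treatment after Grimme, the entropy of each vibration lies between that of a harmonic oscillator and that of a free rotor, the softer vibrations closer to the rotor, while zero-point energy and enthalpy stay harmonic. The same saddle point then has a barrier that comes to 50.8 kcal/mol above the separated molecules, in free energy (298 K and 1 atm, low modes treated after Grimme). Free energy in place of electronic energy lifts the barrier measured from the separate molecules by 13.7 kcal/mol. Two partners also offer a second zero, the minimum that they form with each other. What does the saddle point carry over that zero? The calculation assigns it a barrier that comes to 44.2 kcal/mol above the complex of the two partners, in electronic energy. From the partners' complex the electronic barrier is 7.1 kcal/mol higher than from the separated molecules. The other kind of energy gives the saddle point a barrier that comes to 44.3 kcal/mol above the complex of both partners, in free energy. The barrier rests on one initial conformer. The potential imitates ωB97M-V in def2-TZVPD.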